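Two groups flank the reacting atoms in `COC(OC)/[CH:5]=[CH:9]\[CH2:6][O:2][C:8]#[N:4]>>COC(OC)[C@@H:5]([CH:9]=[CH2:6])[N:4]=[C:8]=[O:2]`: a dimethoxymethyl group on the alkene carbon C5 and, on the methylene carbon C6, the oxygen O2 of the cyanate unit O2-C8-N4. As drawn, from left to right, this step is a [3,3]-sigmatropic rearrangement of an allylic cyanate or thiocyanate to an isocyanate or isothiocyanate. The starting material is an open chain. C5 and C9 each carry one hydrogen and share a double bond, with the dimethoxymethyl group and C6 cis across it. C6 is joined to C9 and to O2, O2 is singly bonded to C8, and C8 is triple-bonded to the terminal nitrogen N4. The product is an isocyanate in which C5 is a stereocentre carrying one hydrogen, the dimethoxymethyl group, N4 and a vinyl group made of C9 and C6. N4-C5 forms and O2-C6 breaks. C6-C9 rises to a double bond and C9-C5 drops to a single bond. C8-O2 rises to a double bond, and N4-C8, triple in the starting material, is drawn double in the product. At the saddle point the reacting atoms form a ring of six atoms. The zero of every barrier is the reactant at its lowest located minimum; nothing was optimised in a solvent model: the gas-phase geometries are kept, and the energy in such a model is computed on them as they are; every barrier here is an electronic energy at B3LYP-D3(BJ)/def2-SVP. For this step a barrier of 15.6 kcal/mol in a conductor-like polarizable continuum model of acetonitrile stands beside one of 15.4 kcal/mol in the SMD (solvation model based on density) continuum model of acetonitrile, and the shift is -0.2 kcal/mol. With 384 steps of this class counted, eight of ten shifts lie from -1.3 kcal/mol to -0.3 kcal/mol, around a median of -0.7 kcal/mol; this step, itself counted, lies above that span. Should a further step of the class come up, its barrier in the conductor-like model of acetonitrile less 0.7 kcal/mol stands for the one in the SMD model of acetonitrile, plus or minus 0.6 kcal/mol, the farthest that the span runs from its median; that margin is on the change of model alone; the margin of this class is larger than half of its median shift (0.6 kcal/mol against 0.7 kcal/mol): in eight of ten counted steps the barrier shifts the same way, by -1.3 kcal/mol at one end and -0.3 kcal/mol at the other. Carried out on this step, the rule gives 15.6 kcal/mol less 0.7 kcal/mol, that is 14.9 kcal/mol, while the SMD model of acetonitrile gives 15.4 kcal/mol, so that 0.5 kcal/mol lies between the two, inside the margin; with nothing taken off the gap would be 0.2 kcal/mol: on this step the rule does worse than leaving the barrier as it is; the margin goes by the span's longer side, so a step past the end that lies nearer the median may still be inside it.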